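The bonds to be made in `CC(=O)[C:5]#[N+:6][O-:8].C/[CH:7]=[CH:3]/C>>CC(=O)[C:5]1=[N:6][O:8][C@H:3](C)[C@H:7]1C` are C5-C7 and O8-C3. As drawn, from left to right, this step is a 1,3-dipolar cycloaddition of a nitrile oxide to an alkene. The nitrile oxide `CC(=O)[C:5]#[N+:6][O-:8]` carries an acetyl group on C5, and C5 is triply bonded to N6. N6 bears a formal positive charge and is joined to O8, which bears a formal negative charge. The alkene `C/[CH:7]=[CH:3]/C` has its double bond between C7 and C3, drawn trans, and each of these two carbons carries one methyl group and one hydrogen. The product `CC(=O)[C:5]1=[N:6][O:8][C@H:3](C)[C@H:7]1C` is one neutral molecule with a five-membered ring, made up of C5, N6, O8, C3 and C7. No bond is broken outright as drawn: C5-N6 is double on the product side, and C7-C3 drops to a single bond. The formal charges on N6 and O8 are gone from the product. In the ring, C3 bears O8, C7, a methyl group and a hydrogen, while C7 bears C5, C3, a methyl group and a hydrogen. Both carbons are drawn as stereocentres. The energies are electronic, in the gas phase; one set of geometries, optimised at B3LYP-D3(BJ)/def2-SVP, serves both levels; each reaction energy is taken between the separate, relaxed molecules of the two sides. For this step the calculation gives a reaction energy of -41.8 kcal/mol at B3LYP/def2-SVP and of -48.8 kcal/mol at B3LYP-D3(BJ)/def2-SVP; the shift is -7.0 kcal/mol. In this class, with 1,539 steps counted, the median shift is -7.3 kcal/mol, with eight of ten between -8.8 kcal/mol and -5.9 kcal/mol; this step, one of those counted, lies inside that span. Given a further step of the class, the class's rule gives that step's reaction energy at B3LYP-D3(BJ)/def2-SVP as the one at B3LYP/def2-SVP less 7.3 kcal/mol, usually to within 1.5 kcal/mol (how far that span reaches from its median); it is the shift's spread that the margin measures: how near either level comes to the true value is another matter. Applied to this step, the rule turns -41.8 kcal/mol into -49.1 kcal/mol (less 7.3 kcal/mol); the calculation at B3LYP-D3(BJ)/def2-SVP has -48.8 kcal/mol; the difference, 0.3 kcal/mol, is inside the margin.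

How often such an estimate holds was counted on some computed cases of the class; for further cases it may hold less often.

B3LYP-D3(BJ)/def2-SVP puts this step's reaction energy too high: on the same geometries ωB97M-V/def2-TZVP gives -55.8 kcal/mol.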